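The forecaster could see the drawing of the reaction, the bonds that change, the level and the medium, and it could see no number from the calculation. It had no energy, no length and no charge to lean on. The reaction on the page runs `[CH2:4]=[NH+:5][CH2-:7].CO[C:6]#[CH:9]>>CO[C:6]1=[CH:9][CH2:4][NH:5][CH2:7]1`.

The step drawn here, read from left to right, is a 1,3-dipolar cycloaddition of an azomethine ylide to an alkyne. Partner A is `[CH2:4]=[NH+:5][CH2-:7]`, which bears C4, N5 and C7, and partner B is `[CH:9]#[C:6]OC`, which bears C6 and C9.

Read the drawing from the left, the way you would read a scheme before planning a reaction. In partner A, N5 carries a formal plus charge, C7 carries a formal minus charge, and C4 is double-bonded to N5. C4 and C7 each carry two hydrogens on both sides of the arrow. In partner B, C6 carries the methoxy group, C9 carries a hydrogen, and the two are joined by the triple bond. On the right stands one ring of five atoms, made of C4, N5, C7, C6 and C9. Two carbon-carbon bonds form, C4-C9 and C7-C6. C4-N5 drops to a single bond, C9-C6 drops to a double bond, and N5 ends up neutral with a hydrogen on it. The methoxy group stays on C6, at one end of the ring double bond. The drawing gives the atoms and their connections, and it leaves open how high the climb is and how long the new bonds are at the top.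

The forecaster pictured partner A as a nucleophilic dipole with a high-lying filled orbital. It reasoned that this filled orbital would meet the empty orbital of partner B. The forecaster argued that the methoxy group would raise that empty orbital and widen the gap. That should make the barrier noticeably higher than with an alkyne bearing acceptor groups. The forecaster also judged the unsubstituted ylide reactive enough to keep that barrier in check. It reasoned its way to one figure from these two opposing pulls.

The forecaster reasoned that the methoxy group would polarize the triple bond. It thought C6 would be the more electrophilic end. It expected the nucleophilic C7 to stand closer to C6 at the top than C4 stands to C9. The forecaster assumed that the alkyne alone would set this difference between the two forming bonds. It expected that difference to be moderate. The forecaster judged the ring closure strongly exothermic, since two strong new single bonds would replace one pi bond of the alkyne and the delocalized ylide system. It expected an early transition state with both forming bonds still long.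

Now the calculation, starting with the climb, which is what a synthetic chemist asks about before anything else. Here the level is ωB97M-V/def2-TZVP//B3LYP-D3(BJ)/def2-SVP in the gas phase, energies are told in enthalpy and a barrier is measured from the separated molecules, save where something else is named. The calculation gives a 2.4 kcal/mol barrier in enthalpy above the complex of the two partners at ωB97M-V/def2-TZVP//B3LYP-D3(BJ)/def2-SVP in the gas phase. The second figure for the same saddle point is a 1.3 kcal/mol barrier in enthalpy above the separated molecules at ωB97M-V/def2-TZVP//B3LYP-D3(BJ)/def2-SVP in the gas phase. The blind forecast of 11.0 kcal/mol for the barrier in enthalpy above the separated molecules at ωB97M-V/def2-TZVP//B3LYP-D3(BJ)/def2-SVP in the gas phase turned out 9.7 kcal/mol too high.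

The path has a single stage, and its saddle point carries a single imaginary frequency of 234i cm-1. The whole step comes with a reaction energy that comes to -93.4 kcal/mol in enthalpy between the separate, relaxed molecules of the two sides at ωB97M-V/def2-TZVP//B3LYP-D3(BJ)/def2-SVP in the gas phase.

Next, the distances at the saddle point. The optimised structure has C4-C9 measuring 2.73 Å at the transition state. The forecast of 2.42 Å for C4-C9 turned out 0.31 Å too short. The second new bond shows C7-C6 measuring 2.45 Å. The forecast of 2.32 Å for C7-C6 turned out 0.13 Å too short, which counts as a hit. For scale, the path ends with C4-C9 measuring 1.51 Å at the product end of the path and C7-C6 measuring 1.51 Å. In the motion across the top, of the stretching of the two forming bonds in the imaginary mode, C7-C6 makes up 70%.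

What does it cost to bend the partners into that shape? For partner A the bill is an electronic distortion energy of partner A of 2.8 kcal/mol at B3LYP-D3(BJ)/def2-SVP in the gas phase. For partner B it is an electronic distortion energy of partner B of 5.6 kcal/mol at B3LYP-D3(BJ)/def2-SVP in the gas phase. Set against that bill stands an electronic interaction energy of -9.0 kcal/mol between the two distorted partners at the transition state at B3LYP-D3(BJ)/def2-SVP in the gas phase.

By bond order is meant the Wiberg bond order in the IAO basis, by charge the IAO charge, at B3LYP-D3(BJ)/def2-SVP. In the electron count, partner A has given up 0.13 e of charge at the transition state, and partner B has taken up 0.13 e of charge at the transition state.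

How far have the bonds come at the top? The new bonds show C4-C9 with a bond order of 0.15 at the transition state and C7-C6 with a bond order of 0.18. The old bonds stand at C4-N5 with a bond order of 1.39, C9-C6 with a bond order of 2.59 and N5-C7 with a bond order of 1.36. C4-C9 stands at 13% of its change in bond order, and C7-C6 stands at 16% of its change in bond order. The two forming bonds have made 15% of their change in bond order on average. The blind forecast that the transition state would be early holds: the transition state is early.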